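How high is the barrier of this step, and what margin do I keep on a further step of its class?

Begin with the drawing, `C=[C:3](O)[CH:6](O)[C:2](=O)[NH2:7]>>O=[C:2]=[CH:6]O.C=[C:3](O)[NH2:7]`. The reactant is an open chain of four carbons. At one end stands a primary amide, where C2 bears the carbonyl oxygen and N7, and at the other a methylene end, doubly bonded to C3. C6 stands between C2 and C3 and bears a hydroxyl group and one hydrogen, and C3 bears a second hydroxyl group. The steps classed with this one are steps that start from one molecule, taken from two public data sets and computed anew; they share one pattern of bonds with it: a carbon-nitrogen bond forms, a carbon-carbon bond breaks, a carbon-nitrogen bond breaks and a carbon-carbon single bond becomes a double bond. Membership goes by the changing bonds and by which of them share an atom, not by what else the molecule bears; the largest member has 10 non-hydrogen atoms.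

Here the reacting atoms are C2, C3, C6 and N7, and one molecule gives two. Two bonds break in the reactant. C6-C3 breaks, which parts the two carbons that bear hydroxyl groups, and C2-N7 breaks, which takes the nitrogen off the carbonyl carbon. At the saddle point C2, C6, C3 and N7 form a ring of four atoms. The new bonds stand in the products. In `C=[C:3]([NH2:7])O` the C3-N7 bond is new, and C3 now bears the nitrogen beside its hydroxyl group and its methylene end. In `O=[C:2]=[CH:6]O` C6-C2 rises to a double bond, and C2 now bears its oxygen and C6 alone.

Both barriers count from the minimum at the reactant end of the path, at B3LYP-D3(BJ)/def2-SVP, with geometries and harmonic frequencies of that level, as an ideal gas at 298.15 K and 1 atm; in this class one molecule passes through the saddle point. Three terms lead from the electronic barrier to the free energy of activation: zero-point energy, thermal enthalpy, and minus the temperature times the entropy, each as a change. For this step the calculation gives 90.0 kcal/mol in electronic energy and 86.7 kcal/mol in free energy: its correction is -3.3 kcal/mol. 387 steps of the class are counted: their median correction is -1.9 kcal/mol, and four of five run from -3.4 kcal/mol to -0.8 kcal/mol; this step's correction lies inside that range. The rule to carry over: electronic barrier less 1.9 kcal/mol gives the barrier in free energy, within 1.5 kcal/mol for at least four in five counted steps. The rule's answer for this step is 88.1 kcal/mol, the calculated barrier 86.7 kcal/mol; they part by 1.4 kcal/mol: inside the margin.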